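What has to be made and what has to be broken in `c12c(c(N)ncn1)ncn2Cc1cc(OCC2CCCC2)[c:2]c(OC[CH:5]=[CH2:6])c1O>>n1(Cc2cc([c:2]3[C@@H:5]([CH2:6])COc3c2O)OCC2CCCC2)c2ncnc(c2nc1)N`? C5-C2 forms, and the drawing marks no bond as broken. C6-C5 becomes single, and in the product C6 is a methylene carrying the radical. In kind, the step is an attack of an aryl radical on an allyl group that closes a five-membered ring.

What sits at the reacting atoms? C2 is a ring carbon with no hydrogen drawn on it, flanked by the carbon that carries the cyclopentylmethoxy group and the carbon that carries the allyl oxygen. C5 is the inner alkene carbon, bonded to the methylene next to that oxygen, and C6 is the terminal methylene. In the reactant, C2 and C5 are linked through the ring carbon, the oxygen and that methylene, and the new bond closes this chain into a ring.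

Two matters cannot be read off the drawing. How close do C5 and C2 stand at the saddle point, and what has happened to the alkene bond there? And what does the step cost? Lengths come first, set side by side. The alkene bond appears as C6-C5 measuring 1.32 Å in the path's first minimum. The new bond and the alkene bond appear as C5-C2 measuring 2.33 Å at the saddle point and C6-C5 measuring 1.34 Å in the transition structure. Each is a single bond as drawn, with a C5-C2 separation of 1.52 Å in the path's last minimum and C6-C5 measuring 1.48 Å at the path's product end.

How high is the climb, and where does the step finish? The scale is gas-phase electronic energy, from the starting minimum. A neural network potential named OrbMol v2 produced coordinates and energies. The computation finds a barrier of 2.5 kcal/mol. The balance of the step is a reaction energy that comes to -35.1 kcal/mol between the minima at either end. The barrier is that of one starting conformer. The potential mimics ωB97M-V in def2-TZVPD.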